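Groups on the reacting atoms, straight off the drawing: `COC(=O)[C:6]1=[CH:8][C@H:2]2[O:5][C:4](=O)[C@@H:3]1[C:7](C)=[C:10]2OC>>COC(=O)[c:6]1[cH:8][cH:2][c:10](OC)[c:7](C)[cH:3]1.O=[C:4]=[O:5]`. The step drawn here, read from left to right, is a retro-Diels-Alder loss of carbon dioxide from the bicyclic adduct of a 2-pyrone and an alkyne.

The bridgeheads are C2 and C3, and each carries one hydrogen. C2 is bonded to the lactone oxygen O5, to C8 and to C10. C3 is bonded to the lactone carbonyl carbon C4, to C6 and to C7. Three two-atom bridges join the bridgeheads: O5-C4, C6-C8 and C7-C10. On the first of these, C4 carries the carbonyl oxygen. On the second, C6 carries the methyl ester group and is double-bonded to C8, which bears one hydrogen. On the third, C7 carries a methyl group and is double-bonded to C10, which carries a methoxy group. Any two bridges make a six-membered ring with the bridgeheads. The ring of C2, C8, C6, C3, C7 and C10 is all carbon, with two drawn double bonds, and the other two rings each hold O5 and C4.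

Two bonds break, C3-C4 and C2-O5, and both tie the lactone bridge to a bridgehead. No new bond forms between two atoms that were unbonded in the reactant. O5-C4 rises to a double bond, and C4, O5 and the carbonyl oxygen make up the second product, `O=C=O`. In the all-carbon ring, C3-C6, C3-C7, C8-C2 and C2-C10 gain double-bond character, while C6-C8 and C7-C10, drawn double in the reactant, give up double-bond character. What is new in `COC(=O)[c:6]1[cH:8][cH:2][c:10](OC)[c:7](C)[cH:3]1` is the benzene ring: the ester group on C6 stands para to the methoxy group on C10, the methyl group on C7 stands ortho to that methoxy group, and C2, C3 and C8 each bear a hydrogen.

Counted from the reactant at its lowest located minimum; in this class one molecule passes through the saddle point; all at B3LYP-D3(BJ)/def2-SVP, geometries and harmonic frequencies too, as an ideal gas at 298.15 K and 1 atm. Added here are the changes in zero-point energy and thermal enthalpy and the entropy term, which is minus the temperature times the change in entropy. A correction of -2.0 kcal/mol leads from 15.2 kcal/mol in electronic energy to 13.2 kcal/mol in free energy. One molecule keeps its translation and nearly all its rotation: the entropy term alone comes to -0.4 kcal/mol. 163 reactions of the class are counted: their median correction is -1.9 kcal/mol, and four of five run from -2.2 kcal/mol to -1.5 kcal/mol; here it lies inside that range. Taking 1.9 kcal/mol off the electronic barrier of each of these reactions gave the one in free energy to within 0.4 kcal/mol in at least four cases in five: the margin to keep. Here: 13.3 kcal/mol with the median correction, 13.2 kcal/mol by the calculation: 0.1 kcal/mol apart, inside the margin.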